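`C[C:4](C)=[NH:3].CC(C)[CH:1]([OH:2])[CH3:9]`

On C1 of the alcohol sit a hydroxyl group, a methyl group (C9), an isopropyl group and one hydrogen. The partner is an imine: its carbon C4 carries two methyl groups and a double bond to N3, and N3 carries one hydrogen. No atom in either molecule carries a formal charge. The reaction as drawn is `C[C:4](C)=[NH:3].CC(C)[CH:1]([OH:2])[CH3:9]>>CC(C)[CH:1]=[O:2].C[C:4](C)([NH2:3])[CH3:9]`.

Read across the arrow, C9 has moved from C1 to C4, and H2 has moved from O2 to N3. C4-C9 forms and N3-H2 forms, while C9-C1 breaks and H2-O2 breaks. C1-O2 rises to a double bond and C4-N3 drops to a single bond. The alcohol has become an aldehyde, with C1 holding the oxygen, one hydrogen and the isopropyl group. The imine has become an amine, with three methyl groups and the nitrogen on C4, and two hydrogens on N3. A chemist reading this sees a carbon-carbon bond cut in one molecule and made in the other, in the same step in which a hydrogen changes hands. At the transition state, the six atoms C4, N3, H2, O2, C1 and C9 form a ring.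

That drawing leaves some plain questions. Where on the path does the transition state lie? How high is the barrier? Do the four bonds that form and break change together or one after the other? And how much energy separates the two ends of the path?

Energies are given in electronic energy at B3LYP-D3(BJ)/def2-SVP in the gas phase, unless something else is named, and a barrier is counted from the complex of the two partners. Throughout, by bond order is meant the Wiberg bond order in the IAO basis.

Begin the walk along the path with the two atoms that travel, C9 and H2, and read the distance from each one to its old partner and to its new one. 1% into the stretch of the path in which the bonds change, the electronic energy at B3LYP-D3(BJ)/def2-SVP in the gas phase stands at 20.9 kcal/mol above the complex of the two partners; C4-C9 is 2.74 Å long (bond order 0.01), N3-H2 is 1.59 Å long (0.18), C9-C1 is 1.64 Å long (0.97), H2-O2 is 0.99 Å long (0.70).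

Next comes the top of the path. The transition state lies at 50% of the stretch of the path in which the bonds change, and judged by how far the bond changes have come, the transition state is late. Look there at the same four distances, with the two travelling atoms in mind. 50% into the stretch of the path in which the bonds change, the electronic energy at B3LYP-D3(BJ)/def2-SVP in the gas phase stands at 67.3 kcal/mol above the complex of the two partners; C4-C9 is 2.45 Å long (bond order 0.29), N3-H2 is 1.06 Å long (0.74), C9-C1 is 2.27 Å long (0.41), H2-O2 is 1.56 Å long (0.15).

How high is the climb? The path has a 67.3 kcal/mol barrier in electronic energy above the complex of the two partners at B3LYP-D3(BJ)/def2-SVP in the gas phase. Beside it stands a 73.2 kcal/mol barrier in electronic energy above the complex of the two partners at ωB97M-V/def2-TZVP//B3LYP-D3(BJ)/def2-SVP in the gas phase.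

Which bond has come furthest at the top? H2-O2 and N3-H2 are about equally far along at the transition state. At the transition state, H2-O2 is further along than C9-C1, and at the transition state, C4-C9 is less advanced than C9-C1.

Now the timing across the whole stretch. The path has a single stage. Along the path H2-O2 changes before C4-C9, and along the path N3-H2 changes before C4-C9. Along the path C9-C1 changes before C4-C9.

Where does each bond reach its halfway mark? H2-O2 is half changed at 33% of the stretch of the path in which the bonds change, and N3-H2 is half changed at 33% of that stretch. C9-C1 is half changed at 45% of that stretch, and C4-C9 is half changed at 62% of that stretch.

Past the top, read the same four distances once more, this time with the new partners of the two travelling atoms in view. 97% into the stretch of the path in which the bonds change, the electronic energy at B3LYP-D3(BJ)/def2-SVP in the gas phase stands at 34.8 kcal/mol above the complex of the two partners; C4-C9 is 1.82 Å long (bond order 0.88), N3-H2 is 1.02 Å long (0.87), C9-C1 is 2.69 Å long (0.03), H2-O2 is 1.81 Å long (0.05). The point at 97% of that stretch is not the path's end: its energy stands 31.8 kcal/mol above the minimum at the product end of the path. The step has a reaction energy of 3.0 kcal/mol in electronic energy between the minima at the two ends of the path at B3LYP-D3(BJ)/def2-SVP in the gas phase.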